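`C=[C:8]1[C:6](=O)O[CH:3]=[CH:4]1`

The reacting atoms C3, C4, C8 and C6 make up a ring of four atoms at the transition state. In the reactant `C=[C:8]1[C:6](=O)O[CH:3]=[CH:4]1` three of the four contacts in this set are already bonds as drawn. C6, the carbonyl carbon of the lactone, is bonded to C8. C8 carries the exocyclic methylene group and is singly bonded to C4. C4 is doubly bonded to C3, and C3 is attached to the ring oxygen, which leads back to C6. The reactant ring as drawn therefore has five members: C8, C6, the oxygen, C3 and C4.

The product is `C=[C:8]=[CH:4][CH:3]1O[C:6]1=O`. Here C6 is attached to C3, and these two carbons and the oxygen make a three-membered lactone ring. C8 has left the carbonyl carbon and stands in the middle of an allene, doubly bonded to the methylene carbon on one side and to C4 on the other. Four bonds change. C6-C3 forms. C6-C8 breaks. C8-C4 rises to a double bond. C3-C4 drops to a single bond. In effect the carbonyl carbon moves from one end of the three-carbon chain C8, C4, C3 to the other end, while the oxygen keeps both of its bonds.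

The drawn structures leave several things open. How high is the barrier for such a shift of an acyl carbon? Where on the path does the transition state lie? How long are C6-C3 and C6-C8 there, and what bond orders do they carry? Does the path pass through one stage or through several?

Two conventions are needed to follow the path. For the bonds, the bond orders are of Wiberg's kind, in the IAO basis. For the energies, unless something else is named, an energy here is an electronic energy at B3LYP-D3(BJ)/def2-SVP in the gas phase, and a barrier is counted from the minimum at the reactant end of the path.

The place to look at is C6, which has C8 as a bonded partner in the reactant and C3 as a partner in the product. Both distances from C6 are given at each point of the path, with the energy. In the optimised path, 25% into the stretch of the path in which the bonds change, the electronic energy at B3LYP-D3(BJ)/def2-SVP in the gas phase stands at 56.9 kcal/mol above the minimum at the reactant end of the path; C6-C3 is 2.02 Å long (bond order 0.07), C6-C8 is 1.86 Å long (0.77).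

The next thing to look at is the top of the profile, with the same two contacts of C6 and the same kind of bond order. As for its place, the transition state comes at 63% of the stretch of the path in which the bonds change. At this point the four atoms stand as follows: 63% into the stretch of the path in which the bonds change, the electronic energy at B3LYP-D3(BJ)/def2-SVP in the gas phase stands at 98.8 kcal/mol above the minimum at the reactant end of the path; C6-C3 is 1.79 Å long (bond order 0.49), C6-C8 is 2.14 Å long (0.33). On the question of position, judged by how far the bond changes have come, the transition state is central. On the question of stages, the path has a single stage.

How far along the stretch does each of the two contacts of C6 reach the midpoint of its own change? For the old contact, C6-C8 reaches half of its change at 52% of the stretch of the path in which the bonds change. For the new contact, C6-C3 reaches half of its change at 61% of that stretch.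

There remains the height of the barrier. The path itself yields a barrier in electronic energy above the minimum at the reactant end of the path at B3LYP-D3(BJ)/def2-SVP in the gas phase that comes to 98.8 kcal/mol. A single-point energy on the same geometries leads to a barrier in electronic energy above the minimum at the reactant end of the path at ωB97M-V/def2-TZVP//B3LYP-D3(BJ)/def2-SVP in the gas phase that comes to 98.6 kcal/mol.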